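`C[N+:3](C)([O-:1])[CH2:8][C:2]#[C:6]c1ccoc1`

The reactant carries its formal charges on two bonded atoms: N3 is positive and O1 is negative. N3 also bears two methyl groups and the methylene carbon C8. C8 is bonded to C2, one end of the carbon-carbon triple bond C6-C2. The other end, C6, bears a furan ring, attached through a ring carbon two bonds away from the ring oxygen. The reaction as drawn is `C[N+:3](C)([O-:1])[CH2:8][C:2]#[C:6]c1ccoc1>>C[N:3](C)[O:1][C:6](c1ccoc1)=[C:2]=[CH2:8]`. As drawn, from left to right, this step is a [2,3] shift of propargylamine N-oxides to O-allenyl hydroxylamines. O1, N3, C8, C2 and C6 form a chain of bonded atoms in the reactant, in that sequence. C6-O1 forms, a new bond between the oxygen and the alkyne carbon that carries the furan ring. C8-N3 breaks, and this separates the nitrogen from the methylene carbon. C2-C8 rises to a double bond, and C6-C2 changes from a triple to a double bond. New in the product `[CH2:8]=[C:2]=[C:6]([O:1][N:3](C)C)c1ccoc1` is an allene unit with C2 at its centre and a terminal methylene at C8. Its other end, C6, bears the furan ring and O1. The nitrogen, now neutral, bears O1 and the two methyl groups, and the product has no formal charges. Both barriers start from the reactant at its lowest located minimum; B3LYP-D3(BJ)/def2-SVP is the level of geometries, harmonic frequencies and energies alike; the gas is ideal, 1 atm, 298.15 K; in this class one molecule passes through the saddle point. From electronic to Gibbs free energy a barrier adds three changes: zero-point energy, thermal enthalpy, and entropy times minus the temperature. In electronic energy the barrier is 13.2 kcal/mol, in free energy 11.9 kcal/mol: this step's correction comes to -1.3 kcal/mol. The class is counted over 36 steps: their median correction is -1.8 kcal/mol, and four in five of them fall between -2.1 kcal/mol and -0.8 kcal/mol; the step told here lies inside that range. To estimate a further step of this class, take 1.8 kcal/mol off its electronic barrier and expect to be within 1.0 kcal/mol, as for at least four in five counted steps. Here: 11.4 kcal/mol with the median correction, 11.9 kcal/mol by the calculation: 0.5 kcal/mol apart, inside the margin. This step's electronic barrier is better taken from ωB97M-V/def2-TZVP, which on the same geometries gives 22.9 kcal/mol.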